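What can a forecaster know about this step from structures alone? It was shown the drawing and the bonds that change, and it was shown no number of the calculation. The drawing is `C1CCC(CC1)[C@H]1[N:1](CCC(=O)NO)CCc2c1cccc2.[CH3:2][Br:4]>>O=C(CC[N@@+:1]1([CH3:2])CCc2ccccc2[C@H]1C1CCCCC1)NO.[Br-:4]`. The step is a substitution of halide by a tertiary amine.

What can be read off directly? N1 belongs to a six-membered ring fused to a benzene ring. The ring carbon next to N1 bears a cyclohexyl group. The third substituent on N1 is a side chain of two methylene groups that ends in a hydroxamic acid group. C2 is the methyl carbon of the bromomethane. N1-C2 forms and C2-Br4 breaks. N1 carries a positive charge in the product, and bromine appears as the bromide anion.

What remains to be known is the height of the barrier and the two bond lengths at the saddle point. The forecaster reasoned that two opposite charges would arise here from neutral partners. It reasoned that only the attraction between the ions and internal contacts would offset that separation. The forecaster judged that the cyclohexyl group and the benzene ring would raise the barrier and keep the forming bond long. The forecaster expected the flexible side chain to reach towards the departing bromine and lower the barrier. The forecaster expected the carbon-bromine bond to be strongly stretched at the saddle point. It guessed one figure for the barrier and one for each of the two lengths.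

Now for the numbers that can test this. The structures and energies stem from OrbMol v2 (a neural network potential). The zero is the separate molecules, with gas-phase electronic energy, unless noted.

How high is the climb? It comes out as a barrier of 24.7 kcal/mol. The blind forecast of 21.0 kcal/mol for the barrier lies 3.7 kcal/mol under the calculated value. The path started from one starting conformer.

What has to be known about the geometry? A word on the measures comes here: the charges and the Wiberg bond orders come from GFN2-xTB. Around C2, the calculation returns an angle N1-C2-Br4 of 163° at the saddle point. The two changing bonds appear as N1-C2 with a bond order of 0.32 in the transition state and C2-Br4 with a bond order of 0.62.

How long is the forming bond? The optimised structures have N1-C2 measuring 1.51 Å at the product end and N1-C2 measuring 2.05 Å in the transition state. The forecast of 2.08 Å for N1-C2 is 0.03 Å longer than the calculated value.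

And the breaking bond? The computed geometries give C2-Br4 measuring 1.95 Å at the path's start and C2-Br4 measuring 2.41 Å at the saddle point. The guess of 2.48 Å for C2-Br4 is 0.07 Å longer than the calculated value. The potential was fitted to ωB97M-V in def2-TZVPD.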